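`[CH3:4][OH:8].FC(F)(F)[C:5](C1CC1)=[O:1]>>[CH2:4]=[O:8].FC(F)(F)[C@H:5](C1CC1)[OH:1]`

`[CH3:4][OH:8].FC(F)(F)[C:5](C1OCCO1)=[O:1]>>[CH2:4]=[O:8].FC(F)(F)[C@H:5](C1OCCO1)[OH:1]`

The two reactions drawn here belong to one class: read from left to right, each is an uncatalysed transfer of two hydrogens from an alcohol to a carbonyl group.

One change between the two: the group on C5. The cyclopropyl member has a cyclopropyl group there, and the 1,3-dioxolan-2-yl member has a 1,3-dioxolan-2-yl group. The cyclopropyl group is a three-membered ring of carbons. The 1,3-dioxolan-2-yl group is a five-membered ring of three carbons and two oxygens, attached through the carbon between the two oxygens. Everything else is shared. The alcohol in both is methanol: C4 carries H4, and O8 carries H8. The other partner in each is a trifluoromethyl ketone, with C5 as the carbonyl carbon and O1 as its oxygen; the trifluoromethyl group also stands on C5. In both reactions H4 passes from C4 to C5, and H8 passes from O8 to O1. H4-C5 and H8-O1 form; H4-C4 and O8-H8 break. C4-O8 rises to a double bond, and C5-O1 drops to a single bond. The varied group stands directly on C5, an atom that gains a bond. Products: formaldehyde from methanol in both, plus a secondary alcohol from each ketone, its C5 carrying the former H4, the O1 hydroxyl, the trifluoromethyl group and the varied ring.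

At 1.0 kcal/mol or less a gap counts as too close to call; the numbers compared are electronic energies in the gas phase; one set of geometries, from B3LYP-D3(BJ)/def2-SVP, serves both levels; a barrier means, for both members, the height above the separated molecules.

At B3LYP-D3(BJ)/def2-SVP the barrier is 20.3 kcal/mol for the cyclopropyl member and 13.8 kcal/mol for the 1,3-dioxolan-2-yl member; between the two lies a gap of 6.5 kcal/mol, the 1,3-dioxolan-2-yl member being the lower.

The barriers at ωB97M-V/def2-TZVP are 29.8 kcal/mol for the cyclopropyl member and 23.6 kcal/mol for the 1,3-dioxolan-2-yl member; the gap is 6.2 kcal/mol, and the lower barrier is the 1,3-dioxolan-2-yl member's.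

The barriers move by +9.5 kcal/mol for the cyclopropyl member and by +9.8 kcal/mol for the 1,3-dioxolan-2-yl member between B3LYP-D3(BJ)/def2-SVP and ωB97M-V/def2-TZVP; the gap, the 1,3-dioxolan-2-yl member's barrier less the cyclopropyl member's, goes from -6.5 kcal/mol to -6.2 kcal/mol: a move of 0.3 kcal/mol.

With 251 pairs of 227 reactions of this class counted, the sizes of the moves have these medians: 9.1 kcal/mol for a barrier, 0.4 kcal/mol for a gap; for eight of ten gaps the move is 0.8 kcal/mol or less; where the gap is called at B3LYP-D3(BJ)/def2-SVP, in 135 pairs, the order holds at ωB97M-V/def2-TZVP in 100, turns in none and is too close to call in 35; this pair is one of those counted.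

Turning to a further pair of the class, what the gap is at B3LYP-D3(BJ)/def2-SVP serves as the estimate at ωB97M-V/def2-TZVP, and eight of ten stay within 0.8 kcal/mol of that; a single barrier is another matter: its median move, 9.1 kcal/mol, is at least twice the gap's, 0.4 kcal/mol; these numbers leave aside how near either level comes to the truth.

Here the gap moves by 0.3 kcal/mol, which is within the allowance of 0.8 kcal/mol; the 1,3-dioxolan-2-yl member has the lower barrier at B3LYP-D3(BJ)/def2-SVP and at ωB97M-V/def2-TZVP alike: the order holds.

How often such an estimate holds was counted on some computed cases of the class; for further cases it may hold less often.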